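What sits on the reacting atoms? In `[CH2:3]=[C:1](SC)C(=O)OC` the alkene carbon C1 carries the ester group and the methylthio group, while C3 is a bare methylene end. In `[CH:6]#[N+:5][S-:2]` N5 stands between C6, which bears a hydrogen, and S2, which bears the formal negative charge. The reaction as drawn is `[CH:6]#[N+:5][S-:2].COC(=O)[C:1](SC)=[CH2:3]>>COC(=O)[C@@:1]1(SC)[CH:6]=[N:5][S:2][CH2:3]1`. The step drawn here, read from left to right, is a 1,3-dipolar cycloaddition of a nitrile sulfide to an alkene. Which bonds have to change? C6-C1 forms, S2-C3 forms, C6-N5 drops to a double bond, and C1-C3 drops to a single bond. The product `COC(=O)[C@@]1(SC)C=NSC1` is a five-membered ring.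

How high should the climb be? The forecaster reasoned that the ester group would lower the alkene's empty orbital and with it the barrier. The methylthio group was thought to offset part of that. The forecaster expected a low barrier for a high-energy, weakly bound nitrile sulfide. What should the step release? The forecaster reasoned that two new single bonds would replace two pi bonds. It expected the heteroatom bonds of the ring to be weak and the quaternary carbon to cost energy, and it concluded that the step would be strongly but not extremely exothermic.

Which energy is meant, and counted from where? Unless something else is named, an energy here is an electronic energy at ωB97M-V/def2-TZVP on geometries from B3LYP-D3(BJ)/def2-SVP in the gas phase, and a barrier is counted from the separated molecules. The calculation finds a barrier of 4.9 kcal/mol in electronic energy above the separated molecules at ωB97M-V/def2-TZVP//B3LYP-D3(BJ)/def2-SVP in the gas phase. The blind forecast of 9.5 kcal/mol for the barrier in electronic energy above the separated molecules at ωB97M-V/def2-TZVP//B3LYP-D3(BJ)/def2-SVP in the gas phase was 4.6 kcal/mol too high.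

Is that bare number enough? Vibrations have to be asked about next. With zero-point energy included, the saddle point stands at a barrier of 6.0 kcal/mol in electronic energy with zero-point energy above the separated molecules at ωB97M-V/def2-TZVP//B3LYP-D3(BJ)/def2-SVP in the gas phase. The enthalpy count brings a barrier of 5.2 kcal/mol in enthalpy above the separated molecules at ωB97M-V/def2-TZVP//B3LYP-D3(BJ)/def2-SVP in the gas phase. The harmonic free energy brings a barrier of 17.3 kcal/mol in free energy (harmonic, 1 atm) above the separated molecules at ωB97M-V/def2-TZVP//B3LYP-D3(BJ)/def2-SVP in the gas phase. A change of standard state brings a barrier of 15.4 kcal/mol in free energy (harmonic, 1 M) above the separated molecules at ωB97M-V/def2-TZVP//B3LYP-D3(BJ)/def2-SVP in the gas phase.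

What of the soft vibrations? The treatment of low modes after Grimme places each vibration's entropy between that of a harmonic oscillator and that of a free rotor, closer to the rotor the softer the vibration, and it keeps zero-point energy and enthalpy harmonic. That treatment yields a barrier of 17.6 kcal/mol in free energy (low modes after Grimme, 1 atm) above the separated molecules at ωB97M-V/def2-TZVP//B3LYP-D3(BJ)/def2-SVP in the gas phase. The change of standard state then brings a barrier of 15.7 kcal/mol in free energy (low modes after Grimme, 1 M) above the separated molecules at ωB97M-V/def2-TZVP//B3LYP-D3(BJ)/def2-SVP in the gas phase.

From where is the climb counted? The calculation also has a barrier of 10.3 kcal/mol in electronic energy above the complex of the two partners at ωB97M-V/def2-TZVP//B3LYP-D3(BJ)/def2-SVP in the gas phase. The free-energy count from there brings a barrier of 12.3 kcal/mol in free energy (low modes after Grimme, 1 M) above the complex of the two partners at ωB97M-V/def2-TZVP//B3LYP-D3(BJ)/def2-SVP in the gas phase.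

Where does the step lead? The path shows a reaction energy in electronic energy between the minima at the two ends of the path at B3LYP-D3(BJ)/def2-SVP in the gas phase that comes to -36.6 kcal/mol. The path has a reaction energy in electronic energy between the minima at the two ends of the path at ωB97M-V/def2-TZVP//B3LYP-D3(BJ)/def2-SVP in the gas phase that comes to -45.8 kcal/mol. The step has a reaction energy in electronic energy between the separate, relaxed molecules of the two sides at ωB97M-V/def2-TZVP//B3LYP-D3(BJ)/def2-SVP in the gas phase that comes to -51.9 kcal/mol. The blind forecast of -44.0 kcal/mol for the reaction energy in electronic energy between the separate, relaxed molecules of the two sides at ωB97M-V/def2-TZVP//B3LYP-D3(BJ)/def2-SVP in the gas phase was 7.9 kcal/mol too high.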